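Take the bonds that have to be made and broken in `FC(F)(F)[C:7](=[CH2:5])/[C:9](c1ccccc1)=[CH:1]\[CH3:4]>>FC(F)(F)/[C:7]([CH3:5])=[C:9](\c1ccccc1)[CH:1]=[CH2:4]`: H4-C5 forms and H4-C4 breaks. Which atoms are these? C4 is the methyl carbon of the reactant, H4 is one of its three hydrogens, and C5 is the methylene end of the other double bond. What links the two ends? Walk along the chain from C4: it is bonded to C1, C1 is double-bonded to C9, C9 is single-bonded to C7, and C7 is double-bonded to C5. You are looking at a diene with a methyl group on one end, and the hydrogen has to travel from C4 to C5, the two ends of a chain of five carbons. Where do those ends stand? As drawn, C7 and C4 sit on the same side of the C1-C9 double bond, cis to each other.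

What becomes of the double bonds when H4 changes carbon? C4-C1 rises to a double bond and C1-C9 drops to a single bond. C9-C7 rises to a double bond and C7-C5 drops to a single bond. The double bonds have shifted one place along the chain, and the product is again a diene. C4 ends up as a methylene end, C5 as a methyl carbon. What about the substituents? The phenyl group stays on C9 and the trifluoromethyl group stays on C7. In `[CH2:4]=[CH:1]/[C:9](=[C:7](\[CH3:5])C(F)(F)F)c1ccccc1` these two groups stand on the same side of the C9-C7 double bond. Nothing is lost and nothing is added, so reactant and product are isomers.

Energies are electronic, at B3LYP-D3(BJ)/def2-SVP; the barrier is counted from the minimum at the reactant end of the path; each number in a solvent rests on single points at the gas-phase geometries and is set against the gas phase; 0.5 kcal/mol or less counts as about the same. For this shift of H4 from C4 to C5 the calculation finds a barrier of 35.5 kcal/mol in the gas phase. The conductor-like model lowers the barrier by 0.4 kcal/mol in acetonitrile and lowers it by 0.2 kcal/mol in toluene: both count as about the same as in the gas phase. SMD lowers the barrier by 0.7 kcal/mol in acetonitrile and lowers it by 0.5 kcal/mol in toluene: the second counts as about the same as in the gas phase. For each solvent the two continuum models, the conductor-like one and SMD, give barriers within 0.5 kcal/mol of each other. Charges are IAO charges. The named atoms are the five chain carbons C4, C1, C9, C7 and C5 and the travelling hydrogen H4: H4-C5 forms, H4-C4 breaks, C4-C1 and C9-C7 rise to double bonds, and C1-C9 and C7-C5 drop to single bonds. Signs aside, the named atoms bear about as much charge at the transition state as at the reactant end of the path. Of every 100 steps computed alike whose named atoms bear about as much charge, signs aside, at the transition state, acetonitrile in the conductor-like model lowers the barrier in 48, leaves it about the same in 35 and raises it in 17: this step is one of the 35 with about the same barrier; in SMD acetonitrile lowers this step's barrier.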